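`COC(=O)[C:1](C)=[N+:9]=[N-:7].c1cc(C[C:4]#[CH:3])co1`

At the transition state of this reaction the reacting atoms form a ring of five atoms: C1, N9, N7, C4 and C3. The reaction as drawn is `COC(=O)[C:1](C)=[N+:9]=[N-:7].c1cc(C[C:4]#[CH:3])co1>>COC(=O)[C@@:1]1(C)[N:9]=[N:7][C:4](Cc2ccoc2)=[CH:3]1`. The step drawn here, read from left to right, is a 1,3-dipolar cycloaddition of a diazo compound to an alkyne. Three of the five atoms belong to the diazo compound `COC(=O)[C:1](C)=[N+:9]=[N-:7]`: C1, which carries a methyl group and a methyl ester group, the central nitrogen N9, and the terminal nitrogen N7. The other two belong to the alkyne `[CH:3]#[C:4]Cc1ccoc1`: C3, the terminal carbon with its hydrogen, and C4, which carries a methylene group linked to a furan ring. That furan ring stands outside the five reacting atoms.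

Two bonds form, C1-C3 and N7-C4, so a ring closes. C1-N9 drops to a single bond. C3-C4 is a triple bond in the alkyne and a double bond in the product `COC(=O)[C@:1]1(C)[CH:3]=[C:4](Cc2ccoc2)[N:7]=[N:9]1`. N9-N7 is drawn double on both sides. Formal charges stand on N9, plus, and on N7, minus, in the diazo compound; the product carries none. In the product C1 bears four different groups: the methyl group, the ester group, N9 and C3.

For all that comes, here the level is B3LYP-D3(BJ)/def2-SVP in the gas phase, energies are told in electronic energy and a barrier is measured from the complex of the two partners, save where something else is named. By bond order is meant the Wiberg bond order in the IAO basis, by charge the IAO charge. The atom pairs to look at are C1 with C3 and N7 with C4: once 1% of the stretch of the path in which the bonds change lies behind, the electronic energy at B3LYP-D3(BJ)/def2-SVP in the gas phase has come to 13.3 kcal/mol above the complex of the two partners; C1-C3 measures 2.56 Å (bond order 0.06), N7-C4 measures 2.58 Å (0.05).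

Where does the transition state lie on this path? 33% of the stretch of the path in which the bonds change lies before the transition state. And what is the state of the two forming bonds at that saddle point? At the transition state the two forming bonds stand, on average, at 28% of their change in bond order; under 40% counts as early and over 60% as late, so it is early; the per cent of the stretch measures something else, the place on the way. The path has a single stage. The transition state is s-trans: the non-reacting carbonyl group on C1 has its oxygen on the side of its bond to C1 away from the double bond C1-N9.

How high does the transition state stand? The calculation finds a 22.7 kcal/mol barrier at B3LYP-D3(BJ)/def2-SVP in the gas phase, in electronic energy, above the complex of the two partners. Beside it stands a 23.8 kcal/mol barrier at ωB97M-V/def2-TZVP//B3LYP-D3(BJ)/def2-SVP in the gas phase, in electronic energy, above the complex of the two partners.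

The pairs to look at next are again C1 with C3 and N7 with C4: once 97% of the stretch of the path in which the bonds change lies behind, the electronic energy at B3LYP-D3(BJ)/def2-SVP in the gas phase has come to 29.1 kcal/mol below the complex of the two partners; C1-C3 measures 1.57 Å (bond order 0.96), N7-C4 measures 1.56 Å (0.98). The path goes on beyond the point at 97% of that stretch: the energy there is still 8.9 kcal/mol above the minimum at the product end of the path. The step comes with a reaction energy of -38.0 kcal/mol at B3LYP-D3(BJ)/def2-SVP in the gas phase, in electronic energy, between the minima at the two ends of the path.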